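`CCOC(=O)[C@@H:3]([CH2:5][CH:6]=[CH2:8])[CH:7]=[CH2:9]`

I start with the ring of six reacting atoms at the saddle point: C3, C5, C6, C8, C9, C7, and back to C3. I trace it in the labelled reactant, `CCOC(=O)[C@@H:3]([CH2:5][CH:6]=[CH2:8])[CH:7]=[CH2:9]`. C3 carries the ester group, the allyl arm that begins at C5, and the vinyl group that begins at C7. The two open ends are C8 and C9. They are the terminal methylene carbons of the two alkenes.

Now the bond changes, one at a time. C8-C9 forms. C5-C3 breaks. C6-C5 rises to a double bond. C3-C7 rises to a double bond. C8-C6 drops to a single bond. C7-C9 drops to a single bond. I check this against the product, `CCOC(=O)/[CH:3]=[CH:7]/[CH2:9][CH2:8][CH:6]=[CH2:5]`. The alkene between C3 and C7 now stands next to the ester carbonyl. C5 has become a terminal methylene. One bond forms, one breaks, four change their order. I commit to that.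

The shape is settled too. In the optimised saddle point the ring of six reacting atoms is a boat, and the ester carbonyl is s-cis to the developing C3-C7 double bond. The geometries of the saddle point and of the minima on both sides come from B3LYP-D3(BJ)/def2-SVP in the gas phase. Every other level is a single point on those geometries.

What is still open? How high is the barrier at the geometry's own level? What does each other level make of the same saddle point? By how much does each differ from the geometry's own level, and in which direction?

I need a convention before any energy. From here on, energies are given in electronic energy at B3LYP-D3(BJ)/def2-SVP in the gas phase, unless something else is named, and a barrier is counted from the reactant at its lowest located minimum.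

I take the barriers as one set. In the calculation, on the geometries optimised at B3LYP-D3(BJ)/def2-SVP, the saddle point's and those of the minima on both sides, the barrier in electronic energy above the reactant at its lowest located minimum in the gas phase comes to 34.6 kcal/mol at B3LYP-D3(BJ)/def2-SVP, 41.0 kcal/mol at M06-2X/def2-TZVP, 38.1 kcal/mol at PBE0-D3(BJ)/def2-SVP and 37.1 kcal/mol at PBE0-D3(BJ)/def2-TZVP.

Next, the reaction energies, in the same order of levels. At the geometry's own level I find a reaction energy in electronic energy between the separate, relaxed molecules of the two sides at B3LYP-D3(BJ)/def2-SVP in the gas phase that comes to -3.6 kcal/mol. The second level in my order returns a reaction energy in electronic energy between the separate, relaxed molecules of the two sides at M06-2X/def2-TZVP//B3LYP-D3(BJ)/def2-SVP in the gas phase that comes to -2.6 kcal/mol. Then comes a reaction energy in electronic energy between the separate, relaxed molecules of the two sides at PBE0-D3(BJ)/def2-SVP//B3LYP-D3(BJ)/def2-SVP in the gas phase that comes to -3.8 kcal/mol. The fourth entry is a reaction energy in electronic energy between the separate, relaxed molecules of the two sides at PBE0-D3(BJ)/def2-TZVP//B3LYP-D3(BJ)/def2-SVP in the gas phase that comes to -3.8 kcal/mol.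

Now the shifts of the barrier. Set against B3LYP-D3(BJ)/def2-SVP, M06-2X/def2-TZVP//B3LYP-D3(BJ)/def2-SVP raises the barrier, counted from the reactant at its lowest located minimum, by 6.3 kcal/mol, both in electronic energy in the gas phase. Set against B3LYP-D3(BJ)/def2-SVP, PBE0-D3(BJ)/def2-SVP//B3LYP-D3(BJ)/def2-SVP raises the barrier, counted from the reactant at its lowest located minimum, by 3.5 kcal/mol, both in electronic energy in the gas phase. Set against B3LYP-D3(BJ)/def2-SVP, PBE0-D3(BJ)/def2-TZVP//B3LYP-D3(BJ)/def2-SVP raises the barrier, counted from the reactant at its lowest located minimum, by 2.5 kcal/mol, both in electronic energy in the gas phase.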